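At the reactant end of the path nothing has changed yet: two separate molecules, every bond as drawn on the left of this scheme, `[CH:8]#[N+:5][NH-:9].c1cncc([C:3]#[CH:4])c1>>c1cncc(-[c:3]2[nH:9][n:5][cH:8][cH:4]2)c1`. The step drawn here, read from left to right, is a 1,3-dipolar cycloaddition of a nitrile imine to an alkyne.

Take the nitrile imine, `[CH:8]#[N+:5][NH-:9]`. It is a chain of three heavy atoms: C8, N5 and N9. C8 is the carbon end of the chain; it carries one hydrogen and is tied to N5 by a triple bond. N5 stands in the middle, with a formal positive charge and no hydrogen. N9 is the nitrogen end, with a formal negative charge and one hydrogen. The chain bears no further groups.

The other molecule, `c1cncc([C:3]#[CH:4])c1`, is an alkyne on a pyridine ring. C4 is the open end of the triple bond and carries one hydrogen. C3 is the inner end and is joined directly to a carbon of the six-membered pyridine ring. One ring carbon stands between that attachment point and the ring nitrogen. The two ends of the alkyne therefore differ: a hydrogen on C4, the pyridine ring on C3.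

Now the bookkeeping a chemist does at the bench with a pencil. Two new bonds have to form. C8-C4 forms between the carbon end of the chain and the open end of the alkyne. N9-C3 forms between the nitrogen end of the chain and the alkyne carbon that bears the pyridine ring. Nothing in the heavy-atom skeleton comes apart: C8 stays joined to N5, N5 stays joined to N9, and C4 stays joined to C3. The drawn triple bonds C8-N5 and C4-C3 are ring bonds in the product. The hydrogens on C8, N9 and C4 all stay where they are, and no atom leaves.

The product, `c1cncc(-[c:3]2[cH:4][cH:8][n:5][nH:9]2)c1`, is a pyrazole carrying a pyridine ring. Its five-membered ring runs from C3 to N9, on to N5, C8 and C4, and back to C3. The pyridine ring stands on C3, next to N9, which keeps its hydrogen. C4 lies between C3 and C8. The formal charges of the chain are gone from the drawing of the product.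

At the saddle point the reacting atoms C8, N5, N9, C3 and C4 form a ring of five atoms.

A bond's progress is the share made of its change in Wiberg bond order from end to end of the path; the energies, electronic, in the gas phase, at B3LYP-D3(BJ)/def2-SVP, count from the complex of the two partners. The step has a barrier of 11.0 kcal/mol and a reaction energy of -103.9 kcal/mol. The saddle point in numbers: C8-C4 2.30 Å (bond order 0.24) and N9-C3 2.50 Å (bond order 0.17). At the saddle point the two forming bonds have come 16% of their way on the mean; its class, 149 steps computed alike, has a median of 15%, with eight of ten from 13% to 17%: this step lies at the upper edge of that span. Up to a reaction energy of -107.9 kcal/mol, their median, these steps make up the more downhill half, with saddle points at a median of 14%; the other half at 16%: in this class the two halves do not part clearly; this step is of the less downhill half. Taken class by class, 87 classes computed alike: the classes' saddle points lie at a median of 27% in the third with the most downhill median reaction energies (-107.9 kcal/mol to -31.5 kcal/mol), 39% in the middle third, 51% in the third at the uphill end (-9.5 kcal/mol to +39.7 kcal/mol); this step's class, at -107.9 kcal/mol, belongs to the first third; for related steps textbooks know this direction, the more downhill the earlier the saddle point, as the Hammond postulate.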